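What can be trusted before any calculation? Only the drawing: `N#CC[C@H:6]1[CH:2]=[CH:1][CH2:3][S@:5](=O)[O:4]1>>N#CC/[CH:6]=[CH:2]\[CH:1]=[CH2:3].O=[S:5]=[O:4]`. The ring as drawn has six atoms. C6 bears a cyanomethyl group and is joined to the ring oxygen O4 and to C2. C3 is a methylene group on sulfur, and S5 carries a second oxygen. C1 and C2 share the only carbon-carbon double bond of the ring.

The step drawn here, read from left to right, is a retro-hetero-Diels-Alder loss of sulfur dioxide from a sultine to a diene.

Which bonds have to change? C3-S5 breaks and C6-O4 breaks. C1-C2 drops to a single bond, while C3-C1, C2-C6 and O4-S5 each rise to a double bond. At the transition state the reacting atoms form a ring of six atoms, and the shape is endo.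

How hard should this be? The forecaster reasoned that losing a small and very stable fragment should be easy. It expected this because the leaving unit would already be strongly bonded within itself and the ring bonds would be poor ones, the carbon-sulfur bond above all. It judged the cyanomethyl group on C6 to be roughly neutral for the barrier. For the reaction energy, the forecaster judged the two weak sigma bonds lost to be roughly balanced by the conjugated diene and the strong sulfur-oxygen bonding gained. It expected an uphill step in electronic energy.

What must be fixed before a number means anything? Barriers are counted from the reactant at its lowest located minimum; unless something else is named they are given in electronic energy, in the gas phase, at ωB97M-V/def2-TZVP//B3LYP-D3(BJ)/def2-SVP.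

How high is the saddle point, then? The calculation finds a barrier of 31.9 kcal/mol in electronic energy above the reactant at its lowest located minimum at ωB97M-V/def2-TZVP//B3LYP-D3(BJ)/def2-SVP in the gas phase. The blind forecast of 24.0 kcal/mol for the barrier in electronic energy above the reactant at its lowest located minimum at ωB97M-V/def2-TZVP//B3LYP-D3(BJ)/def2-SVP in the gas phase lies 7.9 kcal/mol under the calculated value.

Is that the only quantity worth asking about? With zero-point energy counted, the step has a barrier of 30.2 kcal/mol in electronic energy with zero-point energy above the reactant at its lowest located minimum at ωB97M-V/def2-TZVP//B3LYP-D3(BJ)/def2-SVP in the gas phase. As an enthalpy, it shows a barrier of 30.4 kcal/mol in enthalpy above the reactant at its lowest located minimum at ωB97M-V/def2-TZVP//B3LYP-D3(BJ)/def2-SVP in the gas phase.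

The free energy of activation is the free-energy difference between the saddle point and the reactant minimum from which the step starts. Taken with harmonic modes, it appears as a barrier of 30.2 kcal/mol in free energy (harmonic, 1 atm) above the reactant at its lowest located minimum at ωB97M-V/def2-TZVP//B3LYP-D3(BJ)/def2-SVP in the gas phase. What does the treatment of low modes do? The answer is a barrier of 29.9 kcal/mol in free energy (low modes after Grimme, 1 atm) above the reactant at its lowest located minimum at ωB97M-V/def2-TZVP//B3LYP-D3(BJ)/def2-SVP in the gas phase. And the standard state? Here a barrier of 30.2 kcal/mol in free energy (harmonic, 1 M) above the reactant at its lowest located minimum at ωB97M-V/def2-TZVP//B3LYP-D3(BJ)/def2-SVP in the gas phase stands beside a barrier of 29.9 kcal/mol in free energy (low modes after Grimme, 1 M) above the reactant at its lowest located minimum at ωB97M-V/def2-TZVP//B3LYP-D3(BJ)/def2-SVP in the gas phase. On the level of the geometry itself, the same question has this answer: going from electronic energy to free energy (low modes after Grimme, 1 M) at B3LYP-D3(BJ)/def2-SVP in the gas phase lowers the barrier, counted from the reactant at its lowest located minimum, by 2.0 kcal/mol.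

What does the choice of method do to one fixed set of structures? Keeping the structures of the saddle point and of the minima on both sides as B3LYP-D3(BJ)/def2-SVP gave them, the barrier in electronic energy above the reactant at its lowest located minimum in the gas phase is 26.3 kcal/mol at B3LYP-D3(BJ)/def2-SVP, 25.2 kcal/mol at B3LYP-D3(BJ)/6-31G(d), 27.9 kcal/mol at PBE0-D3(BJ)/def2-TZVP, 34.7 kcal/mol at ωB97X-D/def2-SVP and 31.9 kcal/mol at ωB97M-V/def2-TZVP. Each change can be read against the level of the geometry. First, in electronic energy in the gas phase, the change from B3LYP-D3(BJ)/def2-SVP to B3LYP-D3(BJ)/6-31G(d)//B3LYP-D3(BJ)/def2-SVP lowers the barrier, counted from the reactant at its lowest located minimum, by 1.1 kcal/mol. Next, in electronic energy in the gas phase, the change from B3LYP-D3(BJ)/def2-SVP to PBE0-D3(BJ)/def2-TZVP//B3LYP-D3(BJ)/def2-SVP raises the barrier, counted from the reactant at its lowest located minimum, by 1.6 kcal/mol. Finally, in electronic energy in the gas phase, the change from B3LYP-D3(BJ)/def2-SVP to ωB97X-D/def2-SVP//B3LYP-D3(BJ)/def2-SVP raises the barrier, counted from the reactant at its lowest located minimum, by 8.4 kcal/mol.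

Where does the step lead? The path shows a reaction energy in electronic energy between the minima at the two ends of the path at ωB97M-V/def2-TZVP//B3LYP-D3(BJ)/def2-SVP in the gas phase that comes to 8.7 kcal/mol. It also shows a reaction energy in electronic energy between the minima at the two ends of the path at B3LYP-D3(BJ)/def2-SVP in the gas phase that comes to 11.0 kcal/mol. The step has a reaction energy in electronic energy between the separate, relaxed molecules of the two sides at ωB97M-V/def2-TZVP//B3LYP-D3(BJ)/def2-SVP in the gas phase that comes to 11.3 kcal/mol. The blind forecast of 5.0 kcal/mol for the reaction energy in electronic energy between the separate, relaxed molecules of the two sides at ωB97M-V/def2-TZVP//B3LYP-D3(BJ)/def2-SVP in the gas phase lies 6.3 kcal/mol under the calculated value.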